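`CCC/[CH:4]=[S+:8]/[O-:6].FC(F)(F)[C:2]#[CH:5]>>CCC[C@@H:4]1[S:8][O:6][CH:5]=[C:2]1C(F)(F)F`

`CC(C)/[CH:4]=[S+:8]/[O-:6].FC(F)(F)[C:2]#[CH:5]>>CC(C)[C@H:4]1[S:8][O:6][CH:5]=[C:2]1C(F)(F)F`

The pair shown is made of two reactions of a single class: from left to right as drawn, a 1,3-dipolar cycloaddition of a sulfine (a thiocarbonyl oxide) to an alkyne each time.

Both reactions start from the same alkyne, with its trifluoromethyl group on C2 and a hydrogen on C5, and both use a sulfine whose carbon C4 carries one hydrogen and one alkyl group and is double-bonded to S8, with S8 bearing O6. On the left-hand side of the propyl member and of the isopropyl member stand two separate molecules, the sulfine and the alkyne; S8 carries a formal plus charge and O6 a formal minus charge. On the right-hand side stands one molecule with a five-membered ring, made of C4, S8, O6, C5 and C2, and it carries no formal charges. The right-hand side has two bonds that the left-hand side lacks: C4-C2 forms, and O6-C5 forms. The C4-S8 double bond drops to a single bond, and the C2-C5 triple bond becomes a double bond in the ring. The one group that is changed is the alkyl group on C4: a straight propyl chain in the propyl member, and a branched isopropyl group, joined through its middle carbon, in the isopropyl member. It sits directly on C4, an atom whose bonds change: on the left-hand side on the sulfine carbon, on the right-hand side on the ring carbon between S8 and C2.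

Reaction energies are ranked with their signs, the more negative being the lower, and not ranked at 1.0 kcal/mol or less apart; what is compared throughout is the reaction energy at B3LYP-D3(BJ)/def2-SVP in the gas phase; both reaction energies are defined alike: the difference between the separate, relaxed molecules of the two sides, with the left-hand side subtracted; the same structures, optimised at B3LYP-D3(BJ)/def2-SVP, are used for both kinds of energy, and the harmonic frequencies come from that level; free energy is meant at 298.15 K, with each molecule as an ideal gas at 1 atm; two molecules end as one in both reactions: translation and rotation are given up for vibration, a loss of entropy that the free energy counts and the electronic energy does not.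

In electronic energy the reaction energy of the propyl member is -73.8 kcal/mol and that of the isopropyl member -75.5 kcal/mol, so that the isopropyl member lies 1.7 kcal/mol lower.

Taken in free energy, the reaction energy is -56.5 kcal/mol in the propyl member's case and -57.7 kcal/mol in the isopropyl member's; the two differ by 1.2 kcal/mol, with the isopropyl member the lower.

On paper, the isopropyl member's reaction forwards and the propyl member's backwards add up to an exchange, whose energy is the isopropyl member's reaction energy less the propyl member's.

On going from electronic energy to free energy the reaction energy of the propyl member shifts by +17.3 kcal/mol, the one of the isopropyl member by +17.8 kcal/mol; the difference reads -1.7 kcal/mol in electronic energy and -1.2 kcal/mol in free energy and so changes by 0.5 kcal/mol.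

From 461 reactions of this class 566 pairs were formed and counted: a reaction energy shifts by 17.2 kcal/mol in the median, a difference by 0.6 kcal/mol (sizes only); eight in ten differences change by 1.0 kcal/mol at most; 435 pairs can be ranked in electronic energy, and in free energy the ranking is unchanged in 403, reversed in none and lost, as too close, in 32; that count includes this pair.

For a pair of the class that was not counted, the difference in electronic energy is kept as the estimate in free energy, with 1.0 kcal/mol either way covering eight cases out of ten; the ranking is kept in 403 of 435 ranked pairs; for a single reaction energy the median shift is 17.2 kcal/mol, two times the difference's 0.6 kcal/mol or more; whether the harmonic treatment is right in itself, these counts do not say.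

In this pair the difference changes by 0.5 kcal/mol, within the rule's 1.0 kcal/mol; and the isopropyl member keeps the lower reaction energy from electronic energy to free energy.

How often such an estimate holds was counted on some computed cases of the class; for further cases it may hold less often.

A basis as small as def2-SVP describes oxidised sulfur poorly. The electronic reaction energies are better taken from ωB97M-V/def2-TZVP, which on the same geometries gives -60.3 kcal/mol for the propyl member and -61.2 kcal/mol for the isopropyl member.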